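`CO[C@H:7]1[C:9](=O)[CH:6]=[C:8]1c1ccco1`

Which groups sit on the reacting atoms? That much can be read off before anything is computed. The reactant is drawn with a ring of four carbon atoms. C7 carries a methoxy group and one hydrogen, and it is bonded to the carbonyl carbon C9 and to C8. C8 carries a furyl ring and is doubly bonded to C6, which closes the ring through its bond to C9. Written out with its labels, the reaction is `CO[C@H:7]1[C:9](=O)[CH:6]=[C:8]1c1ccco1>>CO/[CH:7]=[C:8](\c1ccco1)[CH:6]=[C:9]=O`. As drawn, from left to right, this step is an electrocyclic ring opening of a cyclobutenone to a vinylketene.

What exactly differs between the two sides of the arrow? C9-C7 breaks. C6-C8 drops to a single bond, C8-C7 rises to a double bond, and C9-C6 rises to a double bond. The methoxy group stands on C7 on both sides and the furyl ring stands on C8 on both sides, so neither group moves. Nothing is added and nothing is lost: both sides hold the same atoms.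

What would one expect from these structures alone? The forecaster reasoned that the electrons would shift in one concerted redistribution through a single transition state. The forecaster expected no intermediate and no shoulder on the path. An oxygen lone pair on C7 should help the breaking terminus and should bring the barrier below that of a bare cyclobutenone. The furyl ring on C8 should help too, through conjugation with the new double bond. The forecaster reasoned that the two ends of the step would lie close to each other in energy. It concluded that the transition state should be central.

Three things now need checking: the height of the barrier, the place of its top, and the course of the bonds along the path. But what counts as an energy here, and what counts as a bond order? Unless something else is named, an energy here is an electronic energy at B3LYP-D3(BJ)/def2-SVP in the gas phase, and a barrier is counted from the minimum at the reactant end of the path. By bond order is meant the Wiberg bond order in the IAO basis.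

With those terms fixed, the bond to watch is C9-C7, the one that breaks. Where does it stand near the start of the stretch in which the bonds change? At 3% of the stretch of the path in which the bonds change the electronic energy at B3LYP-D3(BJ)/def2-SVP in the gas phase is 6.3 kcal/mol above the minimum at the reactant end of the path, with C9-C7 at 1.64 Å (bond order 0.84).

The next thing to locate is the top of the climb. Where on the path does it lie? The transition state comes at 64% of the stretch of the path in which the bonds change. And how far along that stretch must one go to find C9-C7 in mid-change? C9-C7 is half changed at 60% of that stretch. For the place of the saddle point, the blind forecast that the transition state would be central holds: judged by how far the bond changes have come, the transition state is central.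

How high is that top? A sceptic wants two figures for it. The calculation gives a barrier in electronic energy above the minimum at the reactant end of the path at B3LYP-D3(BJ)/def2-SVP in the gas phase that comes to 21.6 kcal/mol. Beside it stands a barrier in electronic energy above the minimum at the reactant end of the path at ωB97M-V/def2-TZVP//B3LYP-D3(BJ)/def2-SVP in the gas phase that comes to 25.7 kcal/mol. As to the height, the blind forecast of 26.0 kcal/mol for the barrier in electronic energy above the minimum at the reactant end of the path at B3LYP-D3(BJ)/def2-SVP in the gas phase was 4.4 kcal/mol too high.

One question remains about the course of the bonds: does the path break into stages? The blind forecast that the path would run in one stage holds: along the path the bonds change in one stage.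

What is left of C9-C7 close to the far end of the stretch? At 97% of the stretch of the path in which the bonds change the electronic energy at B3LYP-D3(BJ)/def2-SVP in the gas phase is 10.6 kcal/mol above the minimum at the reactant end of the path, with C9-C7 at 2.48 Å (bond order 0.09). At 97% of that stretch the path is not yet at its end: the energy there lies 11.7 kcal/mol above the minimum at the product end of the path. The step has a -1.1 kcal/mol reaction energy in electronic energy between the minima at the two ends of the path at B3LYP-D3(BJ)/def2-SVP in the gas phase.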